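What bonds change in the step `FC(F)[C@H:4]1[CH:7]=[CH:6][O:2]1>>FC(F)/[CH:4]=[CH:7]/[CH:6]=[O:2]`, and how high is its barrier?

The difluoromethyl group sits on C4, which also bears one hydrogen and is the one stereocentre drawn in the reactant. The carbon of that group carries two fluorine atoms and one hydrogen. The step drawn here, read from left to right, is a four-electron ring opening of a 2H-oxete.

The reactant is a four-membered ring of one oxygen and three carbons, with one carbon-carbon double bond inside it. O2 is joined to C4 and C6, C4 is joined to C7, and C6 and C7 share the double bond. C6 and C7 each bear one hydrogen, and O2 bears nothing beyond its two ring bonds. C4 is the one saturated carbon of the ring, and the substituent of the molecule stands on it, at one end of the bond to oxygen. The bonds of the difluoromethyl group stay as they are, and every hydrogen stays on its carbon.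

O2-C4 breaks, and it is the one bond that breaks. No bond joins two atoms that were apart in the reactant; the remaining changes are changes of order along the chain of atoms that stays connected. C6-C7 drops to a single bond, O2-C6 rises to a double bond, and C7-C4 rises to a double bond. C4 has lost its stereocentre. The product is an open-chain enal: C6 is an aldehyde carbon with O2 as its carbonyl oxygen, and the new C7-C4 double bond carries the aldehyde carbon at C7 and the difluoromethyl group at C4, drawn trans to each other.

Counted from the reactant at its lowest located minimum: electronic energies, gas phase, geometries from B3LYP-D3(BJ)/def2-SVP throughout. From B3LYP/def2-SVP to B3LYP-D3(BJ)/def2-SVP this step's barrier goes from 28.0 kcal/mol to 28.0 kcal/mol: by 0.0 kcal/mol. For that change the class's median is -0.5 kcal/mol over 206 steps computed alike; eight of ten lie between -0.9 kcal/mol and 0.0 kcal/mol; this step lies at the upper edge of that span. Between B3LYP/def2-SVP and B3LYP-D3(BJ)/def2-SVP the class's median move is small, -0.5 kcal/mol: on a next step of this class computed alike it is the allowance that counts: 0.5 kcal/mol around the barrier at B3LYP/def2-SVP with the median added, as in eight of ten or more of these steps. Held against this step: the sum, 27.5 kcal/mol, lies 0.5 kcal/mol from the barrier at B3LYP-D3(BJ)/def2-SVP, 28.0 kcal/mol: inside the allowance.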